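Both paths start from the same two molecules, the azide `CCN=[N+]=[N-]` and the nitroalkene `C=C(C)[N+](=O)[O-]`, and both end in a five-membered ring that holds three nitrogen atoms and two carbon atoms. With the reacting atoms labelled, the azide is `CC[N:1]=[N+:7]=[N-:4]` and the alkene is `C[C:9]([N+](=O)[O-])=[CH2:5]`. N1 carries the ethyl group, N7 is the middle nitrogen and N4 is the terminal nitrogen; the two ends of this chain, N1 and N4, take up the new bonds. In the alkene, C9 bears the methyl group and the nitro group, and C5 is the unsubstituted methylene end. In either path the C5-C9 double bond drops to a single bond, N1-N7 drops to a single bond, and two new bonds close the ring.

The paths differ in which nitrogen meets which carbon. On the substituted carbon at terminal nitrogen path, `CC[N:1]=[N+:7]=[N-:4].C[C:9]([N+](=O)[O-])=[CH2:5]>>CC[N:1]1[N:7]=[N:4][C@@:9](C)([N+](=O)[O-])[CH2:5]1`, the new bonds are N1-C5 and N4-C9. The product `CC[N:1]1[CH2:5][C@:9](C)([N+](=O)[O-])[N:4]=[N:7]1` has C9 bonded to N4, which carries the double bond to N7, and the ethyl-bearing N1 stands next to the methylene C5. On the substituted carbon at substituted nitrogen path, `CC[N:1]=[N+:7]=[N-:4].C[C:9]([N+](=O)[O-])=[CH2:5]>>CC[N:1]1[N:7]=[N:4][CH2:5][C@@:9]1(C)[N+](=O)[O-]`, the pairing is crossed and the new bonds are N1-C9 and N4-C5. The product `CC[N:1]1[N:7]=[N:4][CH2:5][C@@:9]1(C)[N+](=O)[O-]` has the carbon with the methyl and nitro groups bonded directly to the ethyl-bearing nitrogen, and the methylene C5 is bonded to N4. The two products hold the same ring atoms in a different sequence.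

Where bonds are followed along these paths, bond orders are Wiberg bond orders in the IAO basis, at B3LYP-D3(BJ)/def2-SVP. Three questions stand open. How far have the two new bonds come at each transition state? What barrier does each pairing have? And how do the two transition states and the two products compare?

In each path the reacting atoms N1, N7, N4, C5 and C9 form a ring of five atoms at the transition state. Take the substituted carbon at terminal nitrogen path to this point: N1-C5 has covered 42% of the way to its product bond order at the transition state of the substituted carbon at terminal nitrogen path, and N4-C9 has covered 29% of the way to its product bond order. The crossed pairing brings the same atoms into play with the partners exchanged: N1-C9 has covered 31% of the way to its product bond order at the transition state of the substituted carbon at substituted nitrogen path, and N4-C5 has covered 43% of the way to its product bond order.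

Energies come next: what follows is electronic energy at ωB97M-V/def2-TZVP on geometries from B3LYP-D3(BJ)/def2-SVP in the gas phase wherever nothing else is named, with each barrier counted from the separated molecules. Both paths share their two starting molecules, and their barriers can stand side by side. How high is each one? From the substituted carbon at terminal nitrogen path to the substituted carbon at substituted nitrogen path the barrier in electronic energy above the separated molecules at ωB97M-V/def2-TZVP//B3LYP-D3(BJ)/def2-SVP in the gas phase goes up by 1.9 kcal/mol, from 14.5 kcal/mol to 16.4 kcal/mol. In the verdict of the calculation, the substituted carbon at terminal nitrogen path is favoured over the substituted carbon at substituted nitrogen path, of the paths computed.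

What sets the two transition states apart in their bond making? The two paths are about the same in the mean share of their change in bond order that the two forming bonds have made and the synchronicity, all at the transition state. Where do they stand along the reaction? The transition state is early in both paths. And what of the two ring products? The reaction energy in electronic energy between the separate, relaxed molecules of the two sides at ωB97M-V/def2-TZVP//B3LYP-D3(BJ)/def2-SVP in the gas phase on the substituted carbon at terminal nitrogen path, -30.8 kcal/mol, and that on the substituted carbon at substituted nitrogen path, -31.7 kcal/mol, are about the same. Last, the energies of the geometry optimisation set the two saddle points side by side: the barrier in electronic energy above the separated molecules at B3LYP-D3(BJ)/def2-SVP in the gas phase on the substituted carbon at terminal nitrogen path, 8.9 kcal/mol, and that on the substituted carbon at substituted nitrogen path, 9.5 kcal/mol, are about the same.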